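`C1COC([C:9](C2OCCO2)=[O+:6][O-:3])O1.C[OH:7]`

Where does H7 stand at the saddle point of this step?

Let us put the step on the board: `C1COC([C:9](C2OCCO2)=[O+:6][O-:3])O1.C[OH:7]>>C[O:7][C:9](C1OCCO1)(C1OCCO1)[O:6][OH:3]`.

The step drawn here, read from left to right, is an addition of the O-H bond of a single water or alcohol molecule across a carbonyl oxide, computed in the gas phase.

Partner A is `[O-:3][O+:6]=[C:9](C1OCCO1)C1OCCO1`, which bears O3, O6 and C9, and partner B is `C[OH:7]`, which bears H7 and O7.

We start with partner A. C9 carries two identical ring groups and is doubly bonded to O6, which bears the formal positive charge. O6 carries O3, which bears the formal negative charge. Each ring group has five ring atoms, two of them oxygen. Partner B has a methyl group and H7 on O7.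

Now we compare the two sides of the arrow. Two bonds form, C9-O7 and O3-H7, and one breaks, O7-H7, while C9-O6 drops to a single bond. In the product, C9 has four single bonds: to O7, to O6 and to the two rings, and the former H7 now sits on O3.

That leaves us with some open questions. Do the two bonds to H7 change in one motion? Which partner gives up electrons? How high is the climb, and where does the step end?

We begin with the geometry. The optimised saddle point has lengths of 2.05 Å for C9-O7 and 1.54 Å for O3-H7 and 1.04 Å for O7-H7 at the transition state. For H7, the path runs from an O7-H7 distance of 0.98 Å at the reactant end of the path to an O3-H7 distance of 0.97 Å at the product end of the path.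

Now the bond orders: charges are IAO charges and bond orders are Wiberg bond orders in the IAO basis, at B3LYP-D3(BJ)/def2-SVP. In the calculation, O3-H7 has made 18% of its change in bond order at the transition state, and O7-H7 has made 17% of its change in bond order. We can add the third bond: C9-O7 has made 28% of its change in bond order. Across the three, the three forming and breaking bonds have made 21% of their change in bond order on average, and the saddle point is early. As for the motion of H7, along the path the bonds change in one stage, and along the path O3-H7 and O7-H7 change together.

Next, the electrons. Here partner B has given up 0.08 e of charge at the transition state, and partner A has taken up 0.08 e of charge at the transition state. On the orbital side, the gap from the HOMO of partner B to the LUMO of partner A at B3LYP-D3(BJ)/def2-SVP, 4.9 eV, is smaller than the gap from the HOMO of partner A to the LUMO of partner B at B3LYP-D3(BJ)/def2-SVP, 7.8 eV.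

Now for the energy. We work in one setting: the setting, unless another is named: electronic energy, ωB97M-V/def2-TZVP//B3LYP-D3(BJ)/def2-SVP, the gas phase; a barrier is measured from the complex of the two partners. The calculation gives a barrier of 2.6 kcal/mol in electronic energy above the complex of the two partners at ωB97M-V/def2-TZVP//B3LYP-D3(BJ)/def2-SVP in the gas phase. The step ends with a reaction energy of -40.8 kcal/mol in electronic energy between the minima at the two ends of the path at ωB97M-V/def2-TZVP//B3LYP-D3(BJ)/def2-SVP in the gas phase.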